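Read the groups off the drawing before anything else. The nitrogen partner is `CN(C)C(=O)[N-:2]/[N+:3](C)=[N:7]/C`, a chain of three nitrogens: N2, N3 and N7. N2 sits at one end, carries the formal negative charge and bears the carbamoyl group, a carbonyl with a dimethylamino end. N3 is the middle atom, with a methyl group and the formal positive charge. N7 sits at the other end, bears a methyl group of its own and is joined to N3 by a double bond as drawn. The other partner is `Cl[C:6]#[CH:8]`, an alkyne with two different ends: C6 carries the chlorine and C8 carries the hydrogen.

Each end of the chain has to reach one alkyne carbon, so two bonds form and a ring of five atoms closes, made up of N2, N3, N7, C6 and C8. N7-N3 drops to a single bond, and C6-C8 goes from triple to double as drawn. All of that is common to both paths. What differs is the pairing. Path 1 is `CN(C)C(=O)[N-:2]/[N+:3](C)=[N:7]/C.Cl[C:6]#[CH:8]>>CN(C)C(=O)[N:2]1[N:3](C)[N:7](C)[CH:8]=[C:6]1Cl`: N7-C8 forms and N2-C6 forms. The chlorine-bearing carbon then stands next to N2. Path 2 is `CN(C)C(=O)[N-:2]/[N+:3](C)=[N:7]/C.Cl[C:6]#[CH:8]>>CN(C)C(=O)[N:2]1[N:3](C)[N:7](C)[C:6](Cl)=[CH:8]1`: N7-C6 forms and N2-C8 forms. Here the chlorine-bearing carbon stands next to N7. In both products N2, N3 and N7 stay bonded in a row and each keeps its group, and the two rings differ only in where the chlorine sits.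

The forecaster thought that the carbamoyl group would draw electron density from N2 into the carbonyl. It reasoned that N7 would then be the more nucleophilic end of the chain and N2 the duller one. The forecaster argued that chlorine would polarise the frontier orbitals of the alkyne toward C8, and that C8 would be the site preferred by the more reactive end. The forecaster reasoned that N7 with C8 would be the matched pairing and that path 2 would be mismatched. The forecaster expected that path 1 would have the lower barrier.

Energies are given in electronic energy at ωB97M-V/def2-TZVP//B3LYP-D3(BJ)/def2-SVP in the gas phase, unless something else is named, and a barrier is counted from the separated molecules. The blind forecast that path 1 would have the lower barrier does not hold: the barrier in electronic energy above the separated molecules at ωB97M-V/def2-TZVP//B3LYP-D3(BJ)/def2-SVP in the gas phase on path 1, 14.9 kcal/mol, and that on path 2, 14.4 kcal/mol, are about the same.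

Next, the geometry of each saddle point. The bond orders are of Wiberg's kind, in the IAO basis, at B3LYP-D3(BJ)/def2-SVP. On both paths the reacting atoms form a ring of five atoms at the transition state, and the thing to check is how the two new bonds compare within each ring. Take path 1: N7-C8 at the transition state of path 1, 2.07 Å, is shorter than N2-C6, 2.25 Å. Path 2 has 2.17 Å for N7-C6 and 2.14 Å for N2-C8 at the transition state of path 2. At the transition state of path 2, N2-C8 and N7-C6 are about equally far along.

Setting the two barriers side by side, the barrier in electronic energy above the separated molecules at ωB97M-V/def2-TZVP//B3LYP-D3(BJ)/def2-SVP in the gas phase of path 2 and that of path 1 lie 0.5 kcal/mol apart, which counts as about the same. Path 2 and path 1 lie too close to name a winner.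

How evenly do the two new bonds develop on each path? The synchronicity at the transition state of path 1, 0.87, is smaller than that at the transition state of path 2, 0.97. And how far have they come? The mean share of their change in bond order that the two forming bonds have made at the transition state of path 1, 30%, and that at the transition state of path 2, 30%, are about the same. The transition state is early in both paths.

Now the product side. For the two ring products, the reaction energy in electronic energy between the separate, relaxed molecules of the two sides at ωB97M-V/def2-TZVP//B3LYP-D3(BJ)/def2-SVP in the gas phase on path 2, -64.1 kcal/mol, is lower than that on path 1, -62.8 kcal/mol. A second pair of barriers comes from the geometry method: the barrier in electronic energy above the separated molecules at B3LYP-D3(BJ)/def2-SVP in the gas phase on path 1, 8.4 kcal/mol, and that on path 2, 8.7 kcal/mol, are about the same.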